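Look at what sits on the reacting atoms in `O=[C:7]1[CH2:2][C:1](c2ccccc2Cl)=[CH:9][CH2:6][O:3]1>>O=[C:7]=[O:3].Clc1ccccc1[C:1](=[CH2:2])[CH:9]=[CH2:6]`: C1 carries a chlorophenyl group, with the chlorine on the ring carbon next to the point of attachment; C7 carries a carbonyl oxygen and is bonded to the ring oxygen O3; C9 carries one hydrogen; C2 and C6 are methylene carbons. The step drawn here, read from left to right, is a retro-hetero-Diels-Alder loss of carbon dioxide from a 3,6-dihydro-2-pyranone to a diene.

Now walk round the ring of the reactant: from C7 to C2, on to C1, across the double bond to C9, on to C6, to O3 and back to C7, six members in all. Where does this ring open? Two bonds break: C2-C7, between a methylene carbon and the carbonyl carbon, and C6-O3, between the other methylene carbon and the ring oxygen. That cuts C7, O3 and the carbonyl oxygen free from the four remaining ring carbons. What happens to the bonds that stay? C2-C1 rises to a double bond, C9-C6 rises to a double bond, and C1-C9 drops to a single bond. O3-C7 rises to a double bond too. Does any hydrogen change its carbon? No: the drawn structures keep two on C2, two on C6 and one on C9. So you end with two molecules: `O=[C:7]=[O:3]`, carbon dioxide, where C7 now bears two doubly bonded oxygens, and `[CH2:6]=[CH:9][C:1](=[CH2:2])c1ccccc1Cl`, an open diene with C2 and C6 as its new terminal methylene ends and the chlorophenyl group on C1.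

Geometries from B3LYP-D3(BJ)/def2-SVP; on them electronic energies in the gas phase, barriers from the reactant at its lowest located minimum. This step's barrier is 37.0 kcal/mol at B3LYP-D3(BJ)/def2-SVP and 43.4 kcal/mol at ωB97M-V/def2-TZVP: it moves by +6.4 kcal/mol. Its class, 476 steps computed alike, has a median of +5.8 kcal/mol for that change, with eight of ten from +4.9 kcal/mol to +7.3 kcal/mol: this step lies inside that span. What to allow for on a next step of this class computed alike: 1.5 kcal/mol around the barrier at B3LYP-D3(BJ)/def2-SVP with the class's median added, as in eight of ten or more of these steps. For this step the sum is 42.8 kcal/mol and the barrier at ωB97M-V/def2-TZVP 43.4 kcal/mol: 0.6 kcal/mol apart, within the allowance.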